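How high is the barrier of this step, and what does "the barrier" mean when one saddle point can be quoted as several numbers?

Start with the drawing: `C[C@@H:4]1[C:2](C2OCCO2)=[CH:1][CH2:3][S:5]1(=O)=O>>C/[CH:4]=[C:2](\C1OCCO1)[CH:1]=[CH2:3].O=[S:5]=O`. C4 carries a methyl group and C2 carries an acetal ring. S5 carries two oxygens and is bonded to both C3 and C4. C1 and C2 share the drawn double bond. The sulfur-bearing ring has five members. As drawn, from left to right, this step is a cheletropic loss of sulfur dioxide from a 3-sulfolene to a diene. C4-S5 and C3-S5 break in the same step. C4-C2 rises to a double bond, C1-C3 rises to a double bond and C2-C1 drops to a single bond.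

The forecaster reasoned from these structures that the main cost would lie in breaking two carbon-sulfur sigma bonds, partly offset by one new pi bond and conjugation. The forecaster expected the methyl on C4 to weaken the adjacent carbon-sulfur bond and to ease the step. The forecaster argued that the reaction should be uphill in gas-phase electronic energy, since two sigma bonds are traded for one pi bond plus conjugation. The stability of the sulfur dioxide fragment should limit that climb.

Now for the numbers, beginning with the convention: unless something else is named, an energy here is an electronic energy at ωB97M-V/def2-TZVP on geometries from B3LYP-D3(BJ)/def2-SVP in the gas phase, and a barrier is counted from the reactant at its lowest located minimum. The calculation arrives at a barrier of 33.6 kcal/mol in electronic energy above the reactant at its lowest located minimum at ωB97M-V/def2-TZVP//B3LYP-D3(BJ)/def2-SVP in the gas phase. The blind forecast of 32.0 kcal/mol for the barrier in electronic energy above the reactant at its lowest located minimum at ωB97M-V/def2-TZVP//B3LYP-D3(BJ)/def2-SVP in the gas phase came out 1.6 kcal/mol too low, which counts as a hit.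

Next, keep the same saddle point and change the kind of energy. With zero-point energy included, the step has a barrier of 31.4 kcal/mol in electronic energy with zero-point energy above the reactant at its lowest located minimum at ωB97M-V/def2-TZVP//B3LYP-D3(BJ)/def2-SVP in the gas phase. The enthalpy of activation is the heat content of the saddle point minus that of the reactant, taken at constant pressure with zero-point and thermal energy included. The enthalpy figure is a barrier of 31.9 kcal/mol in enthalpy above the reactant at its lowest located minimum at ωB97M-V/def2-TZVP//B3LYP-D3(BJ)/def2-SVP in the gas phase. The harmonic treatment yields a barrier of 29.9 kcal/mol in free energy (harmonic, 1 atm) above the reactant at its lowest located minimum at ωB97M-V/def2-TZVP//B3LYP-D3(BJ)/def2-SVP in the gas phase. Grimme's handling of the low modes, with the molar standard state, brings a barrier of 30.5 kcal/mol in free energy (low modes after Grimme, 1 M) above the reactant at its lowest located minimum at ωB97M-V/def2-TZVP//B3LYP-D3(BJ)/def2-SVP in the gas phase.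

Now keep the geometries and change the method. On the geometries optimised at B3LYP-D3(BJ)/def2-SVP, the saddle point's and those of the minima on both sides, the barrier in electronic energy above the reactant at its lowest located minimum in the gas phase comes to 19.0 kcal/mol at B3LYP-D3(BJ)/def2-SVP, 24.1 kcal/mol at B3LYP-D3(BJ)/def2-TZVP, 31.4 kcal/mol at M06-2X/def2-TZVP, 29.0 kcal/mol at ωB97X-D/6-311+G(d,p) and 33.6 kcal/mol at ωB97M-V/def2-TZVP.

Last come the continuum models. For acetonitrile, going from the gas phase to a conductor-like polarizable continuum model of acetonitrile at B3LYP-D3(BJ)/def2-SVP, in electronic energy, raises the barrier, counted from the reactant at its lowest located minimum, by 1.8 kcal/mol. For toluene, going from the gas phase to a conductor-like polarizable continuum model of toluene at B3LYP-D3(BJ)/def2-SVP, in electronic energy, raises the barrier, counted from the reactant at its lowest located minimum, by 1.1 kcal/mol.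

Where does the step lead? The path has a reaction energy of 12.8 kcal/mol in electronic energy between the minima at the two ends of the path at ωB97M-V/def2-TZVP//B3LYP-D3(BJ)/def2-SVP in the gas phase. The full separation has a reaction energy of 22.6 kcal/mol in electronic energy between the separate, relaxed molecules of the two sides at ωB97M-V/def2-TZVP//B3LYP-D3(BJ)/def2-SVP in the gas phase. The blind forecast of 12.0 kcal/mol for the reaction energy in electronic energy between the separate, relaxed molecules of the two sides at ωB97M-V/def2-TZVP//B3LYP-D3(BJ)/def2-SVP in the gas phase came out 10.6 kcal/mol too low.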